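How far along its path does the saddle point of this step lie, and does the step go with its class?

Let us begin at the reactant end of the path, before any bond has started to change. The whole step, with labels on the reacting atoms, is `CC[N+:1]([CH-:9][CH:2]=[CH2:6])=[CH2:7]>>CC[N:1]1[CH:9]=[CH:2][CH2:6][CH2:7]1`. The step drawn here, read from left to right, is a 1,5-electrocyclisation of a C-vinyl azomethine ylide.

Read the reactant, `CC[N+:1]([CH-:9][CH:2]=[CH2:6])=[CH2:7]`, outward from its nitrogen. N1 carries a formal positive charge and has three neighbours: an ethyl group, C7 through a double bond, and C9 through a single bond. C7 is an unsubstituted methylene end with two hydrogens. C9 carries the formal negative charge and one hydrogen, and it links N1 to the vinyl group. In that vinyl group, C2 holds one hydrogen and is joined by a double bond to C6, another unsubstituted methylene end with two hydrogens. The reacting atoms therefore form a chain of five, running C7, N1, C9, C2, C6, with a methylene group at each terminus. The ethyl group on N1 is the one substituent other than hydrogen on this chain, and C9 and C2 bear hydrogen alone beside their chain neighbours.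

Now look at the other end of the path, the product `CC[N:1]1[CH:9]=[CH:2][CH2:6][CH2:7]1`. The two termini of the chain are joined here. One new bond appears: C7-C6 forms, and it closes a five-membered ring made of N1, C9, C2, C6 and C7. No bond breaks. The remaining three changes are changes of bond order along the old chain. N1-C7 drops to a single bond. C2-C6 drops to a single bond. C9-C2 rises to a double bond, and this is the one double bond in the ring of the product. The product carries no formal charges: N1 is a neutral ring nitrogen with three single bonds, C6 and C7 are ring methylene groups with two hydrogens each, and C9 and C2 keep one hydrogen each. The ethyl group stays on N1, outside the ring.

How far a bond has come means the share that it has made of its change in Wiberg bond order between the path's two ends; energies are electronic, at B3LYP-D3(BJ)/def2-SVP, in the gas phase, counted from the minimum at the reactant end of the path. The step has a barrier of 11.7 kcal/mol and a reaction energy of -35.1 kcal/mol. At the saddle point C7-C6 measures 2.45 Å (bond order 0.45). The 95 steps of its class, computed alike, have a median of 31% for how far the forming bond has come at the saddle point, and eight of ten lie between 30% and 33%; here it is 33%: this step lies at the upper edge of that span, within a point of its end. Up to a reaction energy of -40.9 kcal/mol, their median, these steps make up the more downhill half, with saddle points at a median of 31%; the other half at 32%: within a point of each other: in this class the two halves do not part; this step is of the less downhill half. Three classes, computed alike and ordered by their median reaction energies, each with that median and, behind it, the median of how far the bonds have come at its saddle points: this step's own class, 95 steps: -40.9 kcal/mol, 31%; 57 steps of the kind a 1,3-dipolar cycloaddition of a nitrone to a nitrile: -16.6 kcal/mol, 40%; 51 steps of the kind a ring opening of an aziridine to an azomethine ylide: -1.2 kcal/mol, 58%. Eight of ten or more of the steps of this step's class keep within 2 points of its median; allow for as much on a next step of the class. At the more reliable ωB97M-V/def2-TZVP the median reaction energy for the ring opening of an aziridine to an azomethine ylide would be about +7 kcal/mol in place of -1.2 kcal/mol, so over half of the steps counted for it are uphill, not downhill.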